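`O=[C:5]=[CH:3]Cl.COC(C[CH:6]=[O:7])OC>>COC(C[C@@H:6]1[C@H:3](Cl)[C:5](=O)[O:7]1)OC`

`O=[C:5]=[CH:3]F.COC(C[CH:6]=[O:7])OC>>COC(C[C@H:6]1[C@@H:3](F)[C:5](=O)[O:7]1)OC`

Each of the two reactions drawn here, read from left to right, is a [2+2] cycloaddition of a ketene with a carbonyl compound to a beta-lactone.

The single change between the two structures is the halogen on C3 of the ketene: chlorine in the chloro member, fluorine in the fluoro member. Everything else in the two drawings is alike, except that the two lactones are drawn with mirror-image configurations at C3 and C6; that choice is arbitrary, as each reaction gives both enantiomers. In each ketene, C3 also carries one hydrogen and is double-bonded to C5, and C5 is double-bonded to an unlabelled oxygen. The partner in both reactions is an aldehyde. Its carbonyl carbon C6 holds O7 and one hydrogen, and a methylene group links C6 to an acetal carbon bearing two methoxy groups. The methylene group and the acetal stay untouched in the drawn change.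

Two new bonds form in each reaction. C3-C6 forms between the halogen-bearing ketene carbon and the aldehyde carbon, and C5-O7 forms between the other ketene carbon and the aldehyde oxygen. C3-C5 drops to a single bond, and C6-O7 drops to a single bond. The halogen therefore sits directly on C3, an atom that gains a bond.

Each product holds a ring of four atoms, three carbons and one oxygen. The ring runs C3, C5, O7, C6. C5 keeps its carbonyl oxygen, C3 keeps its halogen and hydrogen, and C6 carries the acetal side chain.

For either member a barrier is the height above the separated molecules; the geometries come from the gas phase for both media; gaps of 1.0 kcal/mol or less are left uncalled; every barrier below is an electronic energy at B3LYP-D3(BJ)/def2-SVP.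

For the chloro member the barrier in the gas phase is 13.8 kcal/mol, for the fluoro member it is 12.4 kcal/mol; between the two lies a gap of 1.4 kcal/mol, the fluoro member being the lower.

The chloro member comes to a barrier of 14.3 kcal/mol in a conductor-like polarizable continuum model of toluene, the fluoro member to one of 12.2 kcal/mol; the gap is 2.1 kcal/mol, and the lower barrier is the fluoro member's.

With the change of medium the chloro member's barrier moves by +0.5 kcal/mol and the fluoro member's by -0.2 kcal/mol; with its sign, as the fluoro member's barrier less the chloro member's, the gap reads -1.4 kcal/mol and then -2.1 kcal/mol: a move of 0.7 kcal/mol.

Taking the counted pairs of the class together, 458 pairs of 356 reactions, by size, the median move is 0.5 kcal/mol for a barrier and 0.3 kcal/mol for a gap, and eight gaps of ten move by 0.7 kcal/mol or less; among the 335 pairs with a called gap in the gas phase the order is the same in the conductor-like model of toluene for 318, the other way round for none and too close to call for 17; the count holds this pair too.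

Should a further pair of this class come up, the estimate of the gap in the conductor-like model of toluene is the gap in the gas phase, to within 0.7 kcal/mol in eight cases of ten; a single barrier moves further, though by less than twice as much: 0.5 kcal/mol in the median against 0.3 kcal/mol; how true the continuum model is lies outside these numbers.

This pair's own move of the gap, 0.7 kcal/mol, lies within the 0.7 kcal/mol of eight in ten; and the order stands: the lower barrier is the fluoro member's in the gas phase and in the conductor-like model of toluene.

How often such an estimate holds was counted on some computed cases of the class; for further cases it may hold less often.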